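`CO/[CH:3]=[CH:2]/[CH:5]=[CH2:6].O=C/[CH:4]=[CH:9]/C(F)(F)F`

The one position that varies here is C3, the end carbon of the diene that carries a substituent. Four groups are tried there: methoxy, methyl, nitro and methylthio. The dienes are `C=C/C=C/OC` for methoxy, `C=C/C=C/C` for methyl, `C=C/C=C/[N+](=O)[O-]` for nitro and `C=C/C=C/SC` for methylthio. All four meet one partner, `O=C/[CH:4]=[CH:9]/C(F)(F)F`, which carries an aldehyde group on C4 and a trifluoromethyl group on C9.

What do the four reactions have in common? The methoxy member serves as the drawing: `CO/[CH:3]=[CH:2]/[CH:5]=[CH2:6].O=C/[CH:4]=[CH:9]/C(F)(F)F>>CO[C@@H:3]1[CH:2]=[CH:5][CH2:6][C@H:9](C(F)(F)F)[C@H:4]1C=O`. Two new bonds form, C6-C9 and C3-C4. C6 is the methylene end of the diene and bonds to the carbon bearing the trifluoromethyl group; C3 bonds to the carbon bearing the aldehyde group. The reacting atoms form a ring of six atoms. Within that ring, C5-C2 rises to a double bond. C6-C5, C2-C3 and C9-C4 each drop to a single bond. All four members share these labels and this list of changes.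

What differs, and where does it sit? The varied group hangs directly on C3, so it stands on one of the two carbons that take up a new bond. C6, the other such carbon of the diene, lies three bonds away along the chain. As drawn, the four groups reach C3 through different atoms: oxygen in methoxy, carbon in methyl, nitrogen in nitro and sulfur in methylthio. Methoxy and methylthio form one pair, each with a single atom between C3 and a methyl group. The nitro group is the one drawn with formal charges, positive on nitrogen and negative on one oxygen. The methyl group is a lone carbon bearing hydrogens. Three questions are open: how high is the barrier for each group, what else changes along with it, and how far have the two new bonds come at the transition state?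

Energies enter here, and the level is ωB97M-V/def2-TZVP//B3LYP-D3(BJ)/def2-SVP in the gas phase and the energies are given in electronic energy, unless something else is named; a barrier is counted from the separated molecules. Each member's transition state is the exo one; the endo paths are not compared here. How high is the climb from the separated molecules? The calculation places the four members in rising order of the barrier in electronic energy above the separated molecules at ωB97M-V/def2-TZVP//B3LYP-D3(BJ)/def2-SVP in the gas phase: the methylthio member, 11.5 kcal/mol, and the methoxy member, 12.1 kcal/mol, about the same; the methyl member, 13.5 kcal/mol; the nitro member, 15.3 kcal/mol. Between them lies a range of 3.8 kcal/mol between the lowest and the highest value of the barrier in electronic energy above the separated molecules at ωB97M-V/def2-TZVP//B3LYP-D3(BJ)/def2-SVP in the gas phase in the series.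

Which other quantity changes along with the barrier? The energy of the whole reaction is the place to begin, from the two separate reactants to the separate product. For the complete step, the members stand in rising order of the reaction energy in electronic energy between the separate, relaxed molecules of the two sides at ωB97M-V/def2-TZVP//B3LYP-D3(BJ)/def2-SVP in the gas phase: the nitro member, -48.4 kcal/mol; the methyl member, -47.0 kcal/mol, and the methylthio member, -46.9 kcal/mol, about the same; the methoxy member, -43.5 kcal/mol. Does the reaction energy go along with the barrier here? Among the four members, in every pair that differs in both, the lower barrier in electronic energy above the separated molecules at ωB97M-V/def2-TZVP//B3LYP-D3(BJ)/def2-SVP in the gas phase goes with the higher reaction energy between the separate, relaxed molecules of the two sides; in one further pair the barrier differs though the reaction energy does not.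

Now the transition state, and the distance C3-C4 at the carbon bearing the varied group. The optimised structures line up in rising order of the length of C3-C4 at the transition state: the nitro member, 2.46 Å; the methyl member, 2.60 Å; the methoxy member, 2.71 Å; the methylthio member, 2.75 Å. Does this distance go along with the barrier here? Among the four members, in every pair that differs in both, the lower barrier in electronic energy above the separated molecules at ωB97M-V/def2-TZVP//B3LYP-D3(BJ)/def2-SVP in the gas phase goes with the longer C3-C4 distance at the transition state.

The two new bonds come next. For them, the bond orders are of Wiberg's kind, in the IAO basis, at B3LYP-D3(BJ)/def2-SVP. Which of the two has come further in each member? For the methoxy group, C6-C9 has covered 45% of the way to its product bond order at the transition state of the methoxy member, and C3-C4 has covered 16% of the way to its product bond order. The nitro group gives its own pair of values: C6-C9 has covered 42% of the way to its product bond order at the transition state of the nitro member, and C3-C4 has covered 25% of the way to its product bond order. For the two remaining members, at the transition state of the methyl member, C6-C9 is further along than C3-C4, and at the transition state of the methylthio member, C3-C4 is less advanced than C6-C9.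

How evenly do the two bonds change across the series? Side by side, the members stand in rising order of the synchronicity at the transition state: the methoxy member, 0.51, and the methylthio member, 0.51, about the same; the methyl member, 0.65; the nitro member, 0.75.

Where along the path does each transition state stand? In the calculation, the transition state is early in all four members.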